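The forecaster thought at once of a dipole adding across a double bond to close a five-membered ring holding two nitrogens. The drawn structures say as much. Partner A is `CC[CH:4]=[N+:2]=[N-:5]`, which bears N2, C4 and N5, and partner B is `[CH2:9]=[C:3](C)[N+](=O)[O-]`, which bears C3 and C9. In partner A the carbon C4 carries an ethyl group and a hydrogen and is joined to N2, which in turn is joined to the end nitrogen N5. In partner B the carbon C3 carries both a methyl group and the nitro group, and C9 is a plain methylene end. On going to the product `CC[C@@H:4]1[CH2:9][C@@:3](C)([N+](=O)[O-])[N:5]=[N:2]1`, C4-C9 forms and N5-C3 forms.

The forecaster reasoned that C4 would be the nucleophilic end of the dipole and that N5 would be its electrophilic end. It reasoned that the nitro group should polarise the double bond of the alkene, so that C9 would be the carbon open to attack by a nucleophile. The forecaster thought that C3 would carry the negative charge that develops, and that the nitro group would steady it. From this the forecaster expected the carbon-carbon contact to be the tighter of the two at the saddle point, and it expected the nitrogen-carbon contact to stay longer. The forecaster argued that the packed surroundings of C3 should add to that delay.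

On the height of the climb, the forecaster reasoned that an alkyl-bearing dipole of this kind should be a good nucleophile and that the nitro group should pull the empty orbital of the alkene down, so the addition should be easy. Against this the forecaster judged that making a fully substituted carbon at C3 would cost something, and that the alkene would give up its conjugation with the nitro group. As for where the saddle point lies, the forecaster expected it on the reactant side of the path, since it thought the pairing of the two partners to be good and the reaction to release plenty of energy.

Now to the optimised structure, where the reacting atoms form a ring of five atoms. On the carbon side the saddle point has a C4-C9 distance of 2.17 Å at the transition state, against a C4-C9 distance of 1.54 Å at the product end of the path. The blind forecast of 2.20 Å for C4-C9 at the transition state was 0.03 Å too long, which counts as a hit. On the nitrogen side the same structure shows an N5-C3 distance of 2.48 Å, to be set beside an N5-C3 distance of 1.51 Å at the product end of the path. For this second contact, the blind forecast of 2.70 Å for N5-C3 at the transition state was 0.22 Å too long.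

Distances say only part of how far a bond has come, and bond orders say the rest. A word on terms: by bond order is meant the Wiberg bond order in the IAO basis, by charge the IAO charge, at B3LYP-D3(BJ)/def2-SVP. Counted that way, C4-C9 has covered 37% of the way to its product bond order at the transition state, and N5-C3 has covered 19% of the way to its product bond order. Across the pair, the two forming bonds have made 28% of their change in bond order on average. Regarding the place of the saddle point on the path, the blind forecast that the transition state would be early holds: this is an early transition state.

Electrons move between the two molecules as well: partner A has given up 0.21 e of charge at the transition state. The frontier orbitals can be set next to that, and the gap from the HOMO of partner B to the LUMO of partner A at B3LYP-D3(BJ)/def2-SVP, 6.8 eV, is larger than the gap from the HOMO of partner A to the LUMO of partner B at B3LYP-D3(BJ)/def2-SVP, 3.2 eV.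

What remains is the energy. The convention is this: what follows is electronic energy at ωB97M-V/def2-TZVP on geometries from B3LYP-D3(BJ)/def2-SVP in the gas phase wherever nothing else is named, with each barrier counted from the complex of the two partners. For the whole step the calculation gives a reaction energy in electronic energy between the minima at the two ends of the path at ωB97M-V/def2-TZVP//B3LYP-D3(BJ)/def2-SVP in the gas phase that comes to -37.5 kcal/mol. The climb to the saddle point comes out as a barrier in electronic energy above the complex of the two partners at ωB97M-V/def2-TZVP//B3LYP-D3(BJ)/def2-SVP in the gas phase that comes to 10.9 kcal/mol. The blind forecast of 9.0 kcal/mol for the barrier in electronic energy above the complex of the two partners at ωB97M-V/def2-TZVP//B3LYP-D3(BJ)/def2-SVP in the gas phase was 1.9 kcal/mol too low, which counts as a hit.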